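What the forecaster had: the structures, the bonds that change, the level, the medium and the question asked. What it lacked: every number of the calculation. The step as drawn:

`FC(F)(F)[C:9](=[CH2:6])/[CH:3]=[CH:4]/CCC/[CH:7]=[CH:1]/F>>FC(F)(F)[C:9]1=[CH:3][C@H:4]2CCC[C@H:7]2[C@H:1](F)[CH2:6]1`

As drawn, from left to right, this step is an intramolecular Diels-Alder reaction.

Reading the reactant first. C6, C9, C3 and C4 make up a conjugated diene, with the trifluoromethyl group on C9 and a methylene end at C6. C7 and C1 are the alkene, and C1 bears the fluorine. Three methylene carbons tie C4 to C7. Two bonds form, C6-C1 and C4-C7. C9-C3 rises to a double bond. C6-C9, C3-C4 and C1-C7 each drops to a single bond. The product has a six-membered ring fused to a five-membered ring.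

Now the forecaster's line of thought. The forecaster reasoned that the trifluoromethyl group would drain electron density from the diene. It reasoned that the fluorine would leave the alkene neither strongly donating nor strongly accepting. The forecaster expected no matched donor-acceptor pairing to lower the barrier. Only the entropy already paid by the tether should help. On the geometry, the forecaster reasoned that the tether would pull C4 and C7 together. It expected C4-C7 to be the shorter forming bond, since that bond joins the more substituted diene terminus to the unfluorinated alkene carbon. C6-C1, between the methylene end and the fluorine-bearing carbon, was expected to be longer and looser. The forecaster judged both distances to lie roughly midway between separation and product bond length. It concluded that the transition state would be central.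

On to the energies. For all of them, the setting, unless another is named: enthalpy, ωB97M-V/def2-TZVP//B3LYP-D3(BJ)/def2-SVP, the gas phase, with a barrier measured from the reactant at its lowest located minimum. The climb comes out as a barrier of 27.0 kcal/mol in enthalpy above the reactant at its lowest located minimum at ωB97M-V/def2-TZVP//B3LYP-D3(BJ)/def2-SVP in the gas phase. The blind forecast of 28.0 kcal/mol for the barrier in enthalpy above the reactant at its lowest located minimum at ωB97M-V/def2-TZVP//B3LYP-D3(BJ)/def2-SVP in the gas phase proved 1.0 kcal/mol too high, which counts as a hit. The whole step carries a reaction energy that comes to -41.4 kcal/mol in enthalpy between the reactant and the product, each at its lowest located minimum at ωB97M-V/def2-TZVP//B3LYP-D3(BJ)/def2-SVP in the gas phase.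

Next, the saddle point itself. Its ring fusion is cis, and it has a single imaginary frequency of 519i cm-1. C6-C1 makes up 64% of the stretching of the two forming bonds in the imaginary mode, and C4-C7 makes up 36% of the stretching of the two forming bonds in the imaginary mode.

Take the bond to the fluorine-bearing carbon. The optimised structure has C6-C1 at 2.16 Å at the transition state. The forecast of 2.35 Å for C6-C1 proved 0.19 Å too long. The tether side comes with C4-C7 at 2.33 Å. The forecast of 2.15 Å for C4-C7 proved 0.18 Å too short. For scale, the two new bonds end up with C6-C1 at 1.52 Å at the product end of the path and C4-C7 at 1.55 Å.

How far has the bonding moved at the saddle point? The charges are IAO charges and the bond orders are of Wiberg's kind, in the IAO basis, at B3LYP-D3(BJ)/def2-SVP. The new bonds stand at a C6-C1 bond order of 0.38 at the transition state and a C4-C7 bond order of 0.31. In the old diene the computed values are a C9-C3 bond order of 1.34, a C6-C9 bond order of 1.46 and a C3-C4 bond order of 1.51. The old alkene has a C1-C7 bond order of 1.48. As progress, C6-C1 stands at 38% of its change in bond order, and C4-C7 stands at 32% of its change in bond order. On average the two forming bonds stand at 35% of their change in bond order. The calculation also has a synchronicity of 0.90 at the transition state, and along the path the bonds change in one stage.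

Last question: where the saddle point sits on the path. The blind forecast that the transition state would be central does not hold: the saddle point is early.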